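`CC/[CH:4]=[N+:9](/C)[O-:7].COC[C:2]#[CH:6]`

Which atoms of the two molecules join in this step, and which bonds change? An ethyl group and a hydrogen sit on C4 of `CC/[CH:4]=[N+:9](/C)[O-:7]`, and a methyl group sits on the neighbouring N9. A methoxymethyl group sits on C2 of `COC[C:2]#[CH:6]`, and a hydrogen sits on C6. The product side is `CC[C@H:4]1[N:9](C)[O:7][C:2](COC)=[CH:6]1`.

The step drawn here, read from left to right, is a 1,3-dipolar cycloaddition of a nitrone to an alkyne.

In the nitrone, C4 is double-bonded to N9, which carries a formal positive charge, and O7 on N9 carries a formal negative charge. The alkyne has its triple bond between C2 and C6, with C6 at the end of the chain. The product is one neutral molecule built on a five-membered ring of C4, N9, O7, C2 and C6. Two bonds are new on that side: C4-C6 joins the nitrone carbon to the terminal alkyne carbon, and O7-C2 joins the nitrone oxygen to the alkyne carbon that bears the methoxymethyl group. No pair of atoms loses its bond altogether. C4-N9 drops to a single bond, and C6-C2, triple on the left, is a double bond in the ring on the right. C4 now bears four different groups, namely hydrogen, ethyl, N9 and C6, and is drawn with one configuration.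

Each reaction energy is taken between the separate, relaxed molecules of the two sides; both levels are run on one set of geometries, from B3LYP-D3(BJ)/def2-SVP; the energies are electronic, in the gas phase. This step's reaction energy reads -48.6 kcal/mol at M06-2X/def2-TZVP and -51.4 kcal/mol at ωB97M-V/def2-TZVP: a shift of -2.8 kcal/mol. In this class, with 416 steps counted, the shift has its median at -2.8 kcal/mol; -3.7 kcal/mol to -1.9 kcal/mol holds eight of ten; among those counted, this step lies inside that span. For a further step of this class, take 2.8 kcal/mol off its reaction energy at M06-2X/def2-TZVP to estimate the one at ωB97M-V/def2-TZVP; the margin is 0.9 kcal/mol, that span's farthest reach from its median; such a margin covers the move from one level to the other and says nothing of the error left at the second. On this step -48.6 kcal/mol less 2.8 kcal/mol gives -51.4 kcal/mol, which is the value computed at ωB97M-V/def2-TZVP to the tenth.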